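On seeing `[O:7]=[C:1]1[CH:8]=[CH:4]N(O)C[NH:6]1` and `[O:7]=[C:1]=[CH:8][CH:4]1[NH:6]CN1O` side by side, the forecaster thought of a nitrogen that shifts across a chain of three carbons. The drawn structures say this much to anyone. A six-membered ring gives way to a four-membered one that carries a ketene side chain. N6-C1 breaks, N6-C4 forms, C4-C8 drops to a single bond and C1-C8 rises to a double bond. In labelled form the step is `ON1C[NH:6][C:1](=[O:7])[CH:8]=[CH:4]1>>ON1C[NH:6][CH:4]1[CH:8]=[C:1]=[O:7]`.

What would such a shift cost? The forecaster reasoned that a migration of this kind has no favourable orbital pathway. It expected nitrogen to bridge both carbons at once in a tight arrangement. The forecaster argued that the amide delocalisation of the nitrogen lone pair would have to be given up. It also judged that the small ring and the ketene should be poorer in stability than the conjugated amide, so that the step should run against the energy. On these considerations the forecaster expected a costly climb. The forecaster inferred that the saddle point should look like the product, and it guessed a late transition state. The old bond to the carbonyl carbon was expected to be stretched a good way, and the new bond to C4 was expected to be somewhat the shorter of the two.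

What has to be known before any of this can be weighed? To begin with, whether the saddle point is the right kind of object. The reacting atoms form a ring of four atoms there, and the optimised structure has a single imaginary frequency of 660i cm-1. Which bond carries that motion? In the vibration, N6-C4 makes up 93% of the stretching of the two forming and breaking bonds in the imaginary mode.

How close has nitrogen come to its new partner? The saddle point shows N6-C4 at 1.86 Å at the transition state, against N6-C4 at 1.48 Å at the product end of the path. The blind forecast of 1.95 Å for N6-C4 at the transition state was 0.09 Å too long, which counts as a hit.

And how much of the amide bond is still there? Its starting value is N6-C1 at 1.39 Å at the reactant end of the path, and the computed geometry has N6-C1 at 1.59 Å at the transition state. On this distance, the forecast of 2.05 Å for N6-C1 was 0.46 Å too long.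

Lengths alone do not tell how far a bond has changed, and a measure is needed. Throughout, bond orders are Wiberg bond orders in the IAO basis and charges are IAO charges, at B3LYP-D3(BJ)/def2-SVP. By that measure N6-C4 has made 57% of its change in bond order at the transition state, and N6-C1 has made 34% of its change in bond order. Over both, on average the two forming and breaking bonds stand at 46% of their change in bond order. As to the course of the changes, along the path the bonds change in one stage. Regarding the place of the saddle point on the path, the blind forecast that the transition state would be late does not hold: this is a central transition state.

How high, finally, is the climb, and what lies beyond it? A convention comes before any energy: what follows is electronic energy at ωB97M-V/def2-TZVP on geometries from B3LYP-D3(BJ)/def2-SVP in the gas phase wherever nothing else is named, with each barrier counted from the minimum at the reactant end of the path. The far side of the path lies at a reaction energy of 43.7 kcal/mol in electronic energy between the minima at the two ends of the path at ωB97M-V/def2-TZVP//B3LYP-D3(BJ)/def2-SVP in the gas phase. Does the height depend on the functional? One other method yields a 78.8 kcal/mol barrier in electronic energy above the minimum at the reactant end of the path at M06-2X/def2-TZVP//B3LYP-D3(BJ)/def2-SVP in the gas phase. The reference value is a 76.2 kcal/mol barrier in electronic energy above the minimum at the reactant end of the path at ωB97M-V/def2-TZVP//B3LYP-D3(BJ)/def2-SVP in the gas phase. The blind forecast of 58.0 kcal/mol for the barrier in electronic energy above the minimum at the reactant end of the path at ωB97M-V/def2-TZVP//B3LYP-D3(BJ)/def2-SVP in the gas phase was 18.2 kcal/mol too low.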